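Three bonds are at stake in `COC(OC)[C:8]1([C:6](=[O:2])[N-:3][Cl:9])CCC1>>COC(OC)[C:8]1([N:3]=[C:6]=[O:2])CCC1.[Cl-:9]`: C8-N3 forms, while C8-C6 and N3-Cl9 break. The carbon C8 thus moves from C6 to N3, and C6-N3 rises to a double bond. The formal negative charge passes from the nitrogen to the departing halide ion. The four-membered carbon ring and the two methoxy groups stay as drawn on both sides.

The step drawn here, read from left to right, is a Hofmann rearrangement of an N-haloamide anion to an isocyanate and a halide ion.

What has to be known before anyone can speak of the height of this step? Which kind of energy is meant, and from which starting point is it counted? Is there one height to quote, or several? Any figure needs its terms stated first: unless something else is named, barriers are counted from the reactant at its lowest located minimum and given in electronic energy, in a conductor-like polarizable continuum model of water, at ωB97M-V/def2-TZVP//B3LYP-D3(BJ)/ma-def2-SVP (with p functions on hydrogen); the geometries were optimised in that medium too.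

On these terms the step has a barrier of 23.2 kcal/mol above the reactant at its lowest located minimum, in electronic energy at ωB97M-V/def2-TZVP//B3LYP-D3(BJ)/ma-def2-SVP (with p functions on hydrogen) in a conductor-like polarizable continuum model of water. Is that the figure to quote? Once zero-point energy enters, the step has a barrier of 21.7 kcal/mol above the reactant at its lowest located minimum, in electronic energy with zero-point energy at ωB97M-V/def2-TZVP//B3LYP-D3(BJ)/ma-def2-SVP (with p functions on hydrogen) in a conductor-like polarizable continuum model of water. And what of the heat content? For enthalpy the calculation finds a barrier of 21.9 kcal/mol above the reactant at its lowest located minimum, in enthalpy at ωB97M-V/def2-TZVP//B3LYP-D3(BJ)/ma-def2-SVP (with p functions on hydrogen) in a conductor-like polarizable continuum model of water.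

Free energy demands two further questions: how are the low modes treated, and which standard state applies? The harmonic treatment yields a barrier of 21.6 kcal/mol above the reactant at its lowest located minimum, in free energy (harmonic, 1 atm) at ωB97M-V/def2-TZVP//B3LYP-D3(BJ)/ma-def2-SVP (with p functions on hydrogen) in a conductor-like polarizable continuum model of water. The treatment of the low modes is the next thing to test, and it gives a barrier of 21.5 kcal/mol above the reactant at its lowest located minimum, in free energy (low modes after Grimme, 1 atm) at ωB97M-V/def2-TZVP//B3LYP-D3(BJ)/ma-def2-SVP (with p functions on hydrogen) in a conductor-like polarizable continuum model of water.

The standard state of a dissolved species is the reference concentration, or pressure, at which its free energy is quoted. What happens when that reference is changed? The harmonic treatment then yields a barrier of 21.6 kcal/mol above the reactant at its lowest located minimum, in free energy (harmonic, 1 M) at ωB97M-V/def2-TZVP//B3LYP-D3(BJ)/ma-def2-SVP (with p functions on hydrogen) in a conductor-like polarizable continuum model of water. The low-mode treatment gives a barrier of 21.5 kcal/mol above the reactant at its lowest located minimum, in free energy (low modes after Grimme, 1 M) at ωB97M-V/def2-TZVP//B3LYP-D3(BJ)/ma-def2-SVP (with p functions on hydrogen) in a conductor-like polarizable continuum model of water.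

One doubt remains: the starting point of the count. Each figure so far begins at the reactant at its lowest located minimum. The minimum at the reactant end of the path is a starting point of its own, and from there the step has a barrier of 22.3 kcal/mol above the minimum at the reactant end of the path, in electronic energy at ωB97M-V/def2-TZVP//B3LYP-D3(BJ)/ma-def2-SVP (with p functions on hydrogen) in a conductor-like polarizable continuum model of water.

Where does the step lead? The path ends with a reaction energy that comes to -41.7 kcal/mol between the minima at the two ends of the path, in electronic energy at ωB97M-V/def2-TZVP//B3LYP-D3(BJ)/ma-def2-SVP (with p functions on hydrogen) in a conductor-like polarizable continuum model of water. The calculation also has a reaction energy that comes to -49.2 kcal/mol between the minima at the two ends of the path, in electronic energy at B3LYP-D3(BJ)/ma-def2-SVP (with p functions on hydrogen) in a conductor-like polarizable continuum model of water.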